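`c12[n:5]ccnc1sc(NC(NCC)=O)c2C(N1CCC(N2C[C@]3(CC(OC3=O)(C)C)CCC2)CC1)=O.[CH2:8]([Br:2])c1ccc(F)cc1`

Two bonds are at stake in this step, N5-C8 and C8-Br2, and you can find both in the reaction as drawn: `c12[n:5]ccnc1sc(NC(NCC)=O)c2C(N1CCC(N2C[C@]3(CC(OC3=O)(C)C)CCC2)CC1)=O.[CH2:8]([Br:2])c1ccc(F)cc1>>C1(=O)[C@@]2(CC(O1)(C)C)CCCN(C1CCN(CC1)C(=O)c1c3c(sc1NC(NCC)=O)ncc[n+:5]3[CH2:8]c1ccc(F)cc1)C2.[Br-:2]`. N5-C8 forms and C8-Br2 breaks. C8 is the methylene carbon of the fluorobenzyl bromide, and N5 is a ring nitrogen of the substrate. In the substrate N5 bears no substituent; in the products it bears the fluorobenzyl group and a formal positive charge, and Br2 stands alone as bromide. What happens here is a displacement of halide from an alkyl halide by a pyridine-type nitrogen.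

How high is the barrier of this step? When you hear a barrier quoted, is it one number or several? Which kind of energy is meant, and from where is it counted? Here is the setting: gas-phase electronic energy, with barriers counted from the isolated molecules, unless said otherwise. Both geometries and energies were obtained with OrbMol v2, a neural network potential.

How high, then? The calculation gives the step a barrier of 23.4 kcal/mol, in electronic energy, above the separated molecules. The path was traced from a single starting conformer.

Now leave bare electronic energy behind. What is in the free energy here? Its low modes are treated after Grimme: each vibration's entropy lies between that of a harmonic oscillator and that of a free rotor, and the softer the vibration, the closer to the rotor, while zero-point energy and enthalpy stay harmonic. What does that kind of energy do to our number? Free energy (1 atm, 298 K, Grimme's treatment of low modes) in place of electronic energy raises the barrier measured from the isolated molecules by 15.1 kcal/mol. The step then stands at a barrier of 38.5 kcal/mol, in free energy, above the separate molecules.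

From where is the barrier counted? For two partners you have two candidates, and so far you have met one of them. The other gives a barrier of 34.8 kcal/mol, in electronic energy, above the two partners' complex. How far apart do the two candidates lie? Counting from the complex of the two partners instead of the isolated molecules puts 11.4 kcal/mol on the electronic barrier. For the free energy, the other candidate gives a barrier of 35.5 kcal/mol, in free energy, above the complex of both partners. The potential approximates ωB97M-V with def2-TZVPD.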